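Let us stand at the reactant end of the path and look at what we have on the board. The reaction as drawn is `COC(=O)[C:7]#[N+:8][S-:1].C=CC(=O)[CH:6]=[CH2:4]>>C=CC(=O)[C@H:6]1[C:7](C(=O)OC)=[N:8][S:1][CH2:4]1`. The step drawn here, read from left to right, is a 1,3-dipolar cycloaddition of a nitrile sulfide to an alkene.

On the left there are two molecules. One of them is `COC(=O)[C:7]#[N+:8][S-:1]`. Here C7 carries a methyl ester group and is joined by a triple bond to N8, which bears a formal plus charge. N8 is joined in turn to S1, which bears a formal minus charge. The other molecule is `C=CC(=O)[CH:6]=[CH2:4]`, a ketone with a vinyl group on each side of the carbonyl carbon. In one vinyl group, the inner carbon attached to the carbonyl carbon is labelled C6, and the methylene end is labelled C4. The second vinyl group carries no labels, and it stands in the product just as it does on the left.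

Now the right-hand side, `C=CC(=O)[C@H:6]1[C:7](C(=O)OC)=[N:8][S:1][CH2:4]1`. The drawn product holds a five-membered ring. Walking round it, we pass C6, C7, N8, S1 and C4, and then come back to C6. Two bonds form, C7-C6 and S1-C4. C6-C4 drops to a single bond. C7-N8, a triple bond on the left, is drawn as a double bond on the right. The ester group stays on C7, the ketone carbonyl stays on C6, and C6 is drawn as a stereocentre with one hydrogen on it.

That leaves several things open for us. Where on the path does the transition state lie? How high is the climb to it? Do C7-C6 and S1-C4 change together, or one after the other? And how much energy separates the two ends of the path?

We need our conventions on the board as well. What follows is electronic energy at B3LYP-D3(BJ)/def2-SVP in the gas phase wherever nothing else is named, with each barrier counted from the complex of the two partners. Charges are IAO charges and bond orders are Wiberg bond orders in the IAO basis.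

At the start of the stretch we look at the two distances that become bonds, C7-C6 and S1-C4, and at the bond order of each. 1% into the stretch of the path in which the bonds change, the electronic energy at B3LYP-D3(BJ)/def2-SVP in the gas phase stands at 2.5 kcal/mol above the complex of the two partners; C7-C6 is 2.76 Å long (bond order 0.04), S1-C4 is 2.95 Å long (0.09).

Now we turn to the saddle point of the path. The transition state lies at 37% of the stretch of the path in which the bonds change. The climb to it comes out as a barrier in electronic energy above the complex of the two partners at B3LYP-D3(BJ)/def2-SVP in the gas phase that comes to 6.5 kcal/mol. Beside it we set a barrier in electronic energy above the complex of the two partners at ωB97M-V/def2-TZVP//B3LYP-D3(BJ)/def2-SVP in the gas phase that comes to 8.1 kcal/mol. Judged by how far the bond changes have come, the transition state is early.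

Next come the two new bonds over the stretch as a whole. C7-C6 reaches half of its change at 56% of the stretch of the path in which the bonds change, and S1-C4 reaches half of its change at 52% of that stretch. How many stages does the path have? The path has a single stage.

Let us stop once more on the far side of the saddle point and look at the same two distances. 73% into the stretch of the path in which the bonds change, the electronic energy at B3LYP-D3(BJ)/def2-SVP in the gas phase stands at 8.9 kcal/mol below the complex of the two partners; C7-C6 is 1.86 Å long (bond order 0.72), S1-C4 is 2.31 Å long (0.74). The point at 73% of that stretch is not the path's end: its energy stands 29.6 kcal/mol above the minimum at the product end of the path. The calculation finds a reaction energy of -38.5 kcal/mol in electronic energy between the minima at the two ends of the path at B3LYP-D3(BJ)/def2-SVP in the gas phase. For steps of this kind the more reliable ωB97M-V/def2-TZVP puts the reaction energy about 10 kcal/mol lower than B3LYP-D3(BJ)/def2-SVP does, which would make it about -48 kcal/mol for this step.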